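`Fc1c(F)c(F)c([C@@H:8]([CH:5]=[CH2:9])[O:6][C:7](C(F)(F)F)=[NH:1])c(F)c1F`

Let us begin with the ring of six atoms at the saddle point in which the bonds change: N1, C7, O6, C8, C5 and C9. We write the step on the board as drawn: `Fc1c(F)c(F)c([C@@H:8]([CH:5]=[CH2:9])[O:6][C:7](C(F)(F)F)=[NH:1])c(F)c1F>>Fc1c(F)c(F)c(/[CH:8]=[CH:5]/[CH2:9][NH:1][C:7](C(F)(F)F)=[O:6])c(F)c1F`. As drawn, from left to right, this step is a [3,3]-sigmatropic rearrangement of an allylic imidate to an amide (the Overman type).

Now we read the structures. On the left, O6 links C7 to C8. C7 carries the trifluoromethyl group and a double bond to N1. C8 carries the pentafluorophenyl ring, and C5 and C9 share a double bond. Going to the right, N1-C9 is a new bond and O6-C8 is lost. C7-O6 rises to a double bond and N1-C7 drops to a single bond. C8-C5 rises to a double bond and C5-C9 drops to a single bond.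

The saddle point and the minima on both sides are optimised at B3LYP-D3(BJ)/def2-SVP in the gas phase, and each other level we take up is a single point on those geometries. Two questions go on the board. How high is the barrier of this step? And how far does that number differ from one level to the next?

What follows is electronic energy at B3LYP-D3(BJ)/def2-SVP in the gas phase, with each barrier counted from the reactant at its lowest located minimum, wherever nothing else is named. The path computed for this step runs through the chair saddle point. The calculation finds a barrier of 27.8 kcal/mol above the reactant at its lowest located minimum, in electronic energy at B3LYP-D3(BJ)/def2-SVP in the gas phase. Across the step we have a reaction energy that comes to -24.2 kcal/mol between the reactant and the product, each at its lowest located minimum, in electronic energy at B3LYP-D3(BJ)/def2-SVP in the gas phase.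

We keep the basis set and take away the dispersion term. The step then carries a barrier of 29.6 kcal/mol above the reactant at its lowest located minimum, in electronic energy at B3LYP/def2-SVP//B3LYP-D3(BJ)/def2-SVP in the gas phase. Beside it stands a reaction energy that comes to -25.5 kcal/mol between the reactant and the product, each at its lowest located minimum, in electronic energy at B3LYP/def2-SVP//B3LYP-D3(BJ)/def2-SVP in the gas phase. At B3LYP-D3(BJ)/def2-SVP, in electronic energy, the D3(BJ) dispersion term lowers the barrier, counted from the reactant at its lowest located minimum, by 1.8 kcal/mol.

Now the basis set changes and the dispersion term stays in place. For this step we find a barrier of 26.5 kcal/mol above the reactant at its lowest located minimum, in electronic energy at B3LYP-D3(BJ)/def2-TZVP//B3LYP-D3(BJ)/def2-SVP in the gas phase. The two ends of the step are separated by a reaction energy that comes to -22.0 kcal/mol between the reactant and the product, each at its lowest located minimum, in electronic energy at B3LYP-D3(BJ)/def2-TZVP//B3LYP-D3(BJ)/def2-SVP in the gas phase. Going from B3LYP-D3(BJ)/def2-SVP to B3LYP-D3(BJ)/def2-TZVP//B3LYP-D3(BJ)/def2-SVP, in electronic energy in the gas phase, lowers the barrier, counted from the reactant at its lowest located minimum, by 1.3 kcal/mol.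

Then we change functional and basis set at once. The calculation now has a barrier of 33.7 kcal/mol above the reactant at its lowest located minimum, in electronic energy at ωB97X-D/6-311+G(d,p)//B3LYP-D3(BJ)/def2-SVP in the gas phase. With it comes a reaction energy that comes to -22.5 kcal/mol between the reactant and the product, each at its lowest located minimum, in electronic energy at ωB97X-D/6-311+G(d,p)//B3LYP-D3(BJ)/def2-SVP in the gas phase. Going from B3LYP-D3(BJ)/def2-SVP to ωB97X-D/6-311+G(d,p)//B3LYP-D3(BJ)/def2-SVP, in electronic energy in the gas phase, raises the barrier, counted from the reactant at its lowest located minimum, by 5.9 kcal/mol.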